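The azide `N#CC[N:4]=[N+:1]=[N-:8]` carries a cyanomethyl group on N4, the end of its chain of three nitrogens. N1 in the middle of that chain bears a formal positive charge, and N8 at the far end bears a formal negative charge. The alkyne `C[C:9]#[C:3]c1ccc(C(C)=O)cc1` has C3 and C9 joined by a triple bond. C9 carries a methyl group, and C3 carries a benzene ring with an acetyl group in the para position.

The step as drawn is `N#CC[N:4]=[N+:1]=[N-:8].CC(=O)c1ccc([C:3]#[C:9]C)cc1>>CC(=O)c1ccc(-[c:3]2[n:4](CC#N)[n:1][n:8][c:9]2C)cc1`.

As drawn, from left to right, this step is a 1,3-dipolar cycloaddition of an azide to an alkyne.

Which bonds are new? N4-C3 forms and N8-C9 forms. Each substituent keeps its place in the product `CC(=O)c1ccc(-[c:3]2[c:9](C)[n:8][n:1][n:4]2CC#N)cc1`: the cyanomethyl group on N4, the methyl group on C9 and the substituted benzene ring on C3. All five of these atoms now belong to one ring.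

What connects the two ends of the path? A saddle point connects them, and there N4, N1, N8, C9 and C3 form a ring of five atoms. The saddle point and the minima on both sides were optimised at B3LYP-D3(BJ)/def2-SVP, and every other level here is a single point on those structures. Two questions are open: how high is this saddle point, and what number does each level assign to it?

The setting, unless another is named: electronic energy, B3LYP-D3(BJ)/def2-SVP, the gas phase, with a barrier measured from the complex of the two partners.

The geometry's own level comes first, with a 21.4 kcal/mol barrier at B3LYP-D3(BJ)/def2-SVP in the gas phase, in electronic energy, above the complex of the two partners.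

What does ωB97M-V/def2-TZVP give for the same step? The calculation arrives at a 24.9 kcal/mol barrier at ωB97M-V/def2-TZVP//B3LYP-D3(BJ)/def2-SVP in the gas phase, in electronic energy, above the complex of the two partners.

And ωB97X-D/def2-TZVP? Here the step has a 27.0 kcal/mol barrier at ωB97X-D/def2-TZVP//B3LYP-D3(BJ)/def2-SVP in the gas phase, in electronic energy, above the complex of the two partners.

Which reaction energy goes with each level? The geometry's own level assigns the step a reaction energy of -62.8 kcal/mol at B3LYP-D3(BJ)/def2-SVP in the gas phase, in electronic energy, between the minima at the two ends of the path. The next single point gives a reaction energy of -65.4 kcal/mol at ωB97M-V/def2-TZVP//B3LYP-D3(BJ)/def2-SVP in the gas phase, in electronic energy, between the minima at the two ends of the path. The remaining one gives a reaction energy of -64.4 kcal/mol at ωB97X-D/def2-TZVP//B3LYP-D3(BJ)/def2-SVP in the gas phase, in electronic energy, between the minima at the two ends of the path.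

What separates each single-point barrier from the barrier at the geometry's own level? Taking the levels in the same order, from B3LYP-D3(BJ)/def2-SVP to ωB97M-V/def2-TZVP//B3LYP-D3(BJ)/def2-SVP the barrier, counted from the complex of the two partners, rises by 3.5 kcal/mol; both barriers are in electronic energy in the gas phase. For the remaining level, from B3LYP-D3(BJ)/def2-SVP to ωB97X-D/def2-TZVP//B3LYP-D3(BJ)/def2-SVP the barrier, counted from the complex of the two partners, rises by 5.6 kcal/mol; both barriers are in electronic energy in the gas phase.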